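Question: what number is "the barrier" of the step `O=C1CC[N+:9](=[CH2:4])[N-:3]1.C1C[C:1](=[O:6])CCO1>>O=C1CC[N:9]2[CH2:4][C:1]3(CCOCC3)[O:6][N:3]12`, when one saddle point can be quoted in several ways?

Two bonds have to be made, C4-C1 and N3-O6. Nothing breaks as drawn. C4-N9 drops to a single bond, and C1-O6 drops to a single bond. In `[CH2:4]=[N+:9]1CCC(=O)[N-:3]1`, N9 carries the formal positive charge and N3 the formal negative charge, and C4 is the methylene end joined to N9 by a double bond. In the ketone `[O:6]=[C:1]1CCOCC1`, C1 is the carbonyl carbon and O6 is its oxygen. So C4 attaches to C1 and N3 attaches to O6. The new ring of the product `O=C1CC[N:9]2[CH2:4][C:1]3(CCOCC3)[O:6][N:3]12` runs through N3, N9, C4, C1 and O6, and both formal charges are gone. C1 is the atom shared by this new ring and the old ring of the ketone.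

As drawn, from left to right, this step is a 1,3-dipolar cycloaddition of an azomethine imine to a carbonyl group. This way round is one of two ways in which these two partners could add; calculation alone does not settle which way such partners take in an experiment.

How high is the barrier of this step? How far does the number move from one kind of energy to the next? How far does it move from one level of theory to another on the same geometries? And where does the step end?

The setting, unless another is named: electronic energy, ωB97M-V/def2-TZVP//B3LYP-D3(BJ)/def2-SVP, the gas phase, with a barrier measured from the separated molecules. Starting from the bare electronic energy, the step has a 22.9 kcal/mol barrier at ωB97M-V/def2-TZVP//B3LYP-D3(BJ)/def2-SVP in the gas phase, in electronic energy, above the separated molecules.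

Zero-point energy is the energy of vibration that a molecule retains even in its lowest vibrational state. With that term included, the step has a 24.6 kcal/mol barrier at ωB97M-V/def2-TZVP//B3LYP-D3(BJ)/def2-SVP in the gas phase, in electronic energy with zero-point energy, above the separated molecules. The next kind of energy is enthalpy, where the step shows a 23.7 kcal/mol barrier at ωB97M-V/def2-TZVP//B3LYP-D3(BJ)/def2-SVP in the gas phase, in enthalpy, above the separated molecules. In free energy the step faces a 38.4 kcal/mol barrier at ωB97M-V/def2-TZVP//B3LYP-D3(BJ)/def2-SVP in the gas phase, in free energy (harmonic, 1 atm), above the separated molecules. The treatment of the low modes is the next choice, and it gives a 38.8 kcal/mol barrier at ωB97M-V/def2-TZVP//B3LYP-D3(BJ)/def2-SVP in the gas phase, in free energy (low modes after Grimme, 1 atm), above the separated molecules. Last comes the standard state, which gives a 36.6 kcal/mol barrier at ωB97M-V/def2-TZVP//B3LYP-D3(BJ)/def2-SVP in the gas phase, in free energy (harmonic, 1 M), above the separated molecules. The same standard state with the other treatment of the low modes gives a 36.9 kcal/mol barrier at ωB97M-V/def2-TZVP//B3LYP-D3(BJ)/def2-SVP in the gas phase, in free energy (low modes after Grimme, 1 M), above the separated molecules.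

Now the level of theory. With the saddle point and the minima on both sides kept as optimised at B3LYP-D3(BJ)/def2-SVP, the barrier in electronic energy above the separated molecules in the gas phase comes to 19.0 kcal/mol at B3LYP-D3(BJ)/def2-SVP, 26.0 kcal/mol at B3LYP/6-31G(d), 24.8 kcal/mol at B3LYP-D3(BJ)/def2-TZVP, 20.1 kcal/mol at M06-2X/6-31G(d) and 22.9 kcal/mol at ωB97M-V/def2-TZVP. Taking the level of the geometry as the reference, going from B3LYP-D3(BJ)/def2-SVP to B3LYP/6-31G(d)//B3LYP-D3(BJ)/def2-SVP, in electronic energy in the gas phase, raises the barrier, counted from the separated molecules, by 7.0 kcal/mol. Next, going from B3LYP-D3(BJ)/def2-SVP to B3LYP-D3(BJ)/def2-TZVP//B3LYP-D3(BJ)/def2-SVP, in electronic energy in the gas phase, raises the barrier, counted from the separated molecules, by 5.8 kcal/mol. For the remaining comparison, going from B3LYP-D3(BJ)/def2-SVP to M06-2X/6-31G(d)//B3LYP-D3(BJ)/def2-SVP, in electronic energy in the gas phase, raises the barrier, counted from the separated molecules, by 1.1 kcal/mol.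

The step ends at the product. The step shows a reaction energy of 27.0 kcal/mol at B3LYP-D3(BJ)/def2-SVP in the gas phase, in electronic energy, between the minima at the two ends of the path. The step has a reaction energy of 18.9 kcal/mol at ωB97M-V/def2-TZVP//B3LYP-D3(BJ)/def2-SVP in the gas phase, in electronic energy, between the minima at the two ends of the path.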